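`C[C@H]1[C@H](CO)[C@@:9]2(C)[N:7]=[N:6][C@@H:2]1[N:1]=[N:4]2`

In the reactant a methyl group sits on C9 and a hydrogen on C2, and of the two ring carbons next to these atoms, the one bonded to C9 bears a hydroxymethyl group and the one bonded to C2 a methyl group, as the reaction drawn shows: `C[C@H]1[C@H](CO)[C@@:9]2(C)[N:7]=[N:6][C@@H:2]1[N:1]=[N:4]2>>C[C@H]1[C@H](CO)[C:9](C)=[N:7][N:6]=[CH:2]1.[N:1]#[N:4]`. The step drawn here, read from left to right, is a retro-Diels-Alder loss of dinitrogen from the bicyclic adduct of an azine and an alkene. The reactant `C[C@@H]1[C@H:2]2[N:1]=[N:4][C@:9](C)([N:7]=[N:6]2)[C@H]1CO` is a bicyclic molecule with C9 and C2 as its bridgeheads, joined by three bridges of two atoms each: N7 and N6, N1 and N4, and the two substituted carbons. Each of the two nitrogen bridges holds a nitrogen-nitrogen double bond. Two bonds break: C9-N4 and N1-C2. N1 and N4 are the atoms of dinitrogen `[N:1]#[N:4]`, in which N4-N1 is a triple bond, drawn double in the reactant. The other product, `C[C:9]1=[N:7][N:6]=[CH:2][C@@H](C)[C@@H]1CO`, is a monocyclic molecule with six ring atoms, four carbons and two nitrogens, in which C9, N7, N6 and C2 stand in a row. In it C9-N7 rises to a double bond, C2-N6 rises to a double bond, and N6-N7 drops to a single bond. No pair of atoms is newly bonded on the product side. The comparison is of electronic energies in the gas phase; both levels are run on one set of geometries, from B3LYP-D3(BJ)/def2-SVP; by reaction energy is meant the difference between the separate, relaxed molecules of the two sides. At B3LYP/def2-SVP this step's reaction energy is -35.0 kcal/mol; at B3LYP-D3(BJ)/def2-SVP it is -29.6 kcal/mol; the shift is +5.4 kcal/mol. Within the class, over 538 counted steps, the shift has a median of +5.4 kcal/mol, eight of ten from +4.8 kcal/mol to +5.9 kcal/mol; this step, one of those counted, lies inside that span. Given a further step of the class, the reaction energy at B3LYP-D3(BJ)/def2-SVP is estimated as the one at B3LYP/def2-SVP plus 5.4 kcal/mol, allowing 0.6 kcal/mol, that span's farthest reach from its median; what the margin covers is the shift's spread among the counted steps, not the error of either level. Worked on this step, -35.0 kcal/mol plus 5.4 kcal/mol makes -29.6 kcal/mol: the value at B3LYP-D3(BJ)/def2-SVP, to the tenth.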